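Question: how high is the barrier of the rearrangement `CO[C:8](=[CH2:6])[O:1][CH2:7]/[CH:5]=[CH:2]/CC(C)C>>CO[C:8]([CH2:6][C@H:2](CC(C)C)[CH:5]=[CH2:7])=[O:1]`, and on what does the quoted number depend?

Start with the groups around the reacting atoms in `CO[C:8](=[CH2:6])[O:1][CH2:7]/[CH:5]=[CH:2]/CC(C)C`. C8 carries a methoxy group, the methylene end C6 and the oxygen O1. O1 is joined to the methylene C7, which is followed by C5 and C2. C2 bears an isobutyl group. In the same step C6-C2 forms and O1-C7 breaks. C8-O1 rises to a double bond and C7-C5 rises to a double bond. C6-C8 drops to a single bond and C5-C2 drops to a single bond. The product `[CH2:7]=[CH:5][C@H:2]([CH2:6][C:8](=[O:1])OC)CC(C)C` is a methyl ester with a vinyl group on the new stereocentre C2. At the transition state the reacting atoms form a ring of six atoms, a chair.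

From the structures alone, the forecaster reasoned that trading a carbon-oxygen single bond and a carbon-carbon double bond for an ester carbonyl and a new carbon-carbon single bond should release much energy. It reasoned that the methoxy group would stabilise the ester carbonyl more than the starting material. For the barrier, the forecaster assumed the unsubstituted allyl vinyl ether as a reference and expected the methoxy group on C8 to bring the value down. The isobutyl group on C2 was expected to add only a small penalty.

Now the energies need a convention: unless something else is named, an energy here is an electronic energy at ωB97M-V/def2-TZVP on geometries from B3LYP-D3(BJ)/def2-SVP in the gas phase, and a barrier is counted from the reactant at its lowest located minimum. For the saddle point the calculation gives a barrier in electronic energy above the reactant at its lowest located minimum at ωB97M-V/def2-TZVP//B3LYP-D3(BJ)/def2-SVP in the gas phase that comes to 24.7 kcal/mol. On this height, the blind forecast of 26.0 kcal/mol for the barrier in electronic energy above the reactant at its lowest located minimum at ωB97M-V/def2-TZVP//B3LYP-D3(BJ)/def2-SVP in the gas phase lies 1.3 kcal/mol over the calculated value and counts as a hit. Across the whole step the computed result is a reaction energy in electronic energy between the separate, relaxed molecules of the two sides at ωB97M-V/def2-TZVP//B3LYP-D3(BJ)/def2-SVP in the gas phase that comes to -35.0 kcal/mol. The blind forecast of -25.0 kcal/mol for the reaction energy in electronic energy between the separate, relaxed molecules of the two sides at ωB97M-V/def2-TZVP//B3LYP-D3(BJ)/def2-SVP in the gas phase lies 10.0 kcal/mol over the calculated value.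

The starting point of the count comes next. Following the path back from the saddle point leads to a minimum of its own, and from there one obtains a barrier in electronic energy above the minimum at the reactant end of the path at ωB97M-V/def2-TZVP//B3LYP-D3(BJ)/def2-SVP in the gas phase that comes to 21.6 kcal/mol.

Then the level of theory, on unchanged geometries: with the saddle point and the minima on both sides kept as optimised at B3LYP-D3(BJ)/def2-SVP, the barrier in electronic energy above the reactant at its lowest located minimum in the gas phase comes to 19.8 kcal/mol at B3LYP-D3(BJ)/def2-SVP, 25.8 kcal/mol at M06-2X/def2-TZVP, 22.5 kcal/mol at PBE0-D3(BJ)/def2-SVP, 26.0 kcal/mol at ωB97X-D/def2-SVP and 24.7 kcal/mol at ωB97M-V/def2-TZVP. Taking the levels one at a time, set against B3LYP-D3(BJ)/def2-SVP, PBE0-D3(BJ)/def2-SVP//B3LYP-D3(BJ)/def2-SVP raises the barrier, counted from the reactant at its lowest located minimum, by 2.7 kcal/mol, both in electronic energy in the gas phase. Likewise, set against B3LYP-D3(BJ)/def2-SVP, M06-2X/def2-TZVP//B3LYP-D3(BJ)/def2-SVP raises the barrier, counted from the reactant at its lowest located minimum, by 5.9 kcal/mol, both in electronic energy in the gas phase. Finally, set against B3LYP-D3(BJ)/def2-SVP, ωB97X-D/def2-SVP//B3LYP-D3(BJ)/def2-SVP raises the barrier, counted from the reactant at its lowest located minimum, by 6.2 kcal/mol, both in electronic energy in the gas phase.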